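What could the forecaster see, and what could it not? It had the structures, the list of bonds that change, the level and the medium. It had no number from the calculation: every energy, distance and bond order was hidden from it. You can start from the same place, so here is the drawing: `C[C@H:7]1[CH:4]=[C:3](c2cccc(C#N)c2)[CH2:6][C:9]1=[O:1]>>C/[CH:7]=[CH:4]/[C:3](c1cccc(C#N)c1)=[CH2:6].[C-:9]#[O+:1]`.

The step drawn here, read from left to right, is a cheletropic loss of carbon monoxide from a cyclic ketone to a diene.

What can you read off the structures? The reactant is a five-membered ring with a ketone in it. C9 is the carbonyl carbon, double-bonded to O1, and it sits between C7 and C6. C7 carries a methyl group and C6 is a plain methylene. C3 carries an aryl ring with a cyano group on it, and the ring's one double bond lies between C4 and C3. Two bonds break, C7-C9 and C6-C9, and C9 leaves with O1 as carbon monoxide. On the right of the arrow, the double bonds lie between C7 and C4 and between C3 and C6, while C4-C3 has become a single bond and C9-O1 a triple bond.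

How did the forecaster reason from there? The forecaster reasoned that two strong carbon-carbon single bonds had to break with only the new pi bonds and the leaving carbon monoxide as compensation. It concluded that the barrier should reflect that cost, with the gain from forming two fragments counted against it.

And the two breaking bonds, what should they look like at the transition state? The forecaster reasoned that C7-C9 would be the weaker bond because C7 was a secondary carbon bearing a methyl group. It expected that bond to be the longer of the two. The forecaster judged that conjugation with the aryl ring would help the overall reaction but would do less to loosen C6-C9. It expected both bonds to be stretched from their single-bond values with C9 still attached to the ring. The forecaster concluded that the transition state would be central.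

Now to the calculation, and to the two bonds that must go. The path opens with a C7-C9 distance of 1.54 Å at the reactant end of the path and a C6-C9 distance of 1.53 Å. How far apart are these atoms at the saddle point? The optimised structure has a C7-C9 distance of 2.18 Å at the transition state, and the forecast of 2.25 Å for C7-C9 came out 0.07 Å too long, which counts as a hit. On the other side of the carbonyl carbon, the calculation finds a C6-C9 distance of 2.05 Å, and the forecast of 2.05 Å for C6-C9 came out exactly right, which counts as a hit.

Leave the distances aside for a moment and look at the bonding. The bond orders are of Wiberg's kind, in the IAO basis and the charges are IAO charges, at B3LYP-D3(BJ)/def2-SVP. The two breaking bonds show a C7-C9 bond order of 0.36 at the transition state and a C6-C9 bond order of 0.45. Along the carbons that stay behind, the same structure carries a C7-C4 bond order of 1.42, a C3-C6 bond order of 1.35 and a C4-C3 bond order of 1.37. The departing carbonyl unit has a C9-O1 bond order of 2.25. On its carbon, C9, the calculation pairs a charge of 0.39 e on C9 at the reactant end of the path with a charge of 0.20 e on C9 at the transition state.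

How far has each breaking bond come? C7-C9 has covered 62% of the way to its product bond order, and C6-C9 has covered 54% of the way to its product bond order. On average the two breaking bonds stand at 58% of their change in bond order, with a synchronicity of 0.93 at the transition state. The blind forecast that the transition state would be central holds: this is a central transition state. As for the shape of the path, the path has a single stage.

What remains is the price of all this. Energies are given in free energy (low modes after Grimme, 1 atm) at ωB97M-V/def2-TZVP//B3LYP-D3(BJ)/def2-SVP in the gas phase, unless something else is named, and a barrier is counted from the reactant at its lowest located minimum. The two sides of the drawing are separated by a 9.0 kcal/mol reaction energy in free energy (low modes after Grimme, 1 atm) between the separate, relaxed molecules of the two sides at ωB97M-V/def2-TZVP//B3LYP-D3(BJ)/def2-SVP in the gas phase. And the climb to the saddle point? The calculation gives a barrier in free energy (low modes after Grimme, 1 atm) above the reactant at its lowest located minimum at ωB97M-V/def2-TZVP//B3LYP-D3(BJ)/def2-SVP in the gas phase that comes to 51.3 kcal/mol. The blind forecast of 46.0 kcal/mol for the barrier in free energy (low modes after Grimme, 1 atm) above the reactant at its lowest located minimum at ωB97M-V/def2-TZVP//B3LYP-D3(BJ)/def2-SVP in the gas phase came out 5.3 kcal/mol too low.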